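Bonds to account for in `COC(=O)[C@@H]1[C@@H]([N+](=O)[O-])[C@H:5]2[C:1](=O)[O:2][C@@H:4]1[CH:6]=[CH:9]2>>O=[C:1]=[O:2].COC(=O)[C@@H]1[C@@H]([N+](=O)[O-])[CH:5]=[CH:9][CH:6]=[CH:4]1`: C5-C1 breaks and C4-O2 breaks. No pair of atoms gets a new bond. As drawn, C5-C9 rises to a double bond, C6-C4 rises to a double bond, C9-C6 drops to a single bond and O2-C1 rises to a double bond.

As drawn, from left to right, this step is a retro-Diels-Alder loss of carbon dioxide from the bicyclic adduct of a 2-pyrone and an alkene.

Reading the reactant, atom by atom. C1 is the carbonyl carbon. It is joined to C5 on one side and to the ring oxygen O2 on the other, and O2 is joined to C4. That makes C1 and O2 a two-atom bridge between C5 and C4. A second two-atom bridge is C6 and C9, with the double bond between them, C6 attached to C4 and C9 attached to C5. The third bridge holds the two unlabelled ring carbons: the one on C5 bears the nitro group, the one on C4 bears the methyl ester. Both breaking bonds belong to the first bridge: C5-C1 sits at the carbonyl carbon, C4-O2 at the ring oxygen. C1 leaves with O2 and its carbonyl oxygen as carbon dioxide, and C4, C5, C6 and C9 stay behind in the ring. The carbocycle of the right-hand product is six-membered, with two double bonds, and the nitro and ester groups stay on its two neighbouring saturated carbons.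

Conventions for these notes: read every energy as electronic energy at B3LYP-D3(BJ)/def2-SVP in the gas phase unless the sentence names something else, and every barrier as measured from the minimum at the reactant end of the path. Also, by bond order is meant the Wiberg bond order in the IAO basis, by charge the IAO charge.

Now along the path, from the reactant end. Where does the transition state lie?

The transition state comes at 50% of the stretch of the path in which the bonds change.

Look at C5-C1 and C4-O2 there: 50% of the way along the stretch of the path in which the bonds change the electronic energy at B3LYP-D3(BJ)/def2-SVP in the gas phase lies 32.3 kcal/mol above the minimum at the reactant end of the path; C5-C1 measures 1.80 Å (bond order 0.58), C4-O2 measures 2.14 Å (0.29).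

In the calculation the transition state carries a barrier above the minimum at the reactant end of the path, in electronic energy at B3LYP-D3(BJ)/def2-SVP in the gas phase that comes to 32.3 kcal/mol. Beside it stands a barrier above the minimum at the reactant end of the path, in electronic energy at ωB97M-V/def2-TZVP//B3LYP-D3(BJ)/def2-SVP in the gas phase that comes to 39.4 kcal/mol.

How far have the two breaking bonds gone at this point? At the transition state the two breaking bonds stand, on average, at 53% of their change in bond order; under 40% counts as early and over 60% as late, so it is central; the per cent of the stretch measures something else, the place on the way.

Do C5-C1 and C4-O2 break together or one after the other? Along the path C5-C1 lags behind C4-O2. C4-O2 has made half of its change by 39% of the stretch of the path in which the bonds change, and C5-C1 has made half of its change by 58% of that stretch. Along the path the bonds change in one stage.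

Next point, same two bonds, C5-C1 and C4-O2: 96% of the way along the stretch of the path in which the bonds change the electronic energy at B3LYP-D3(BJ)/def2-SVP in the gas phase lies 11.2 kcal/mol above the minimum at the reactant end of the path; C5-C1 measures 2.36 Å (bond order 0.09), C4-O2 measures 2.43 Å (0.03).

From the point at 96% of that stretch the energy has 22.3 kcal/mol yet to fall to the minimum at the product end of the path. The step comes out with a reaction energy of -11.1 kcal/mol between the minima at the two ends of the path, in electronic energy at B3LYP-D3(BJ)/def2-SVP in the gas phase.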